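How high is the barrier to closing this ring? Here is the step as drawn: `C(N(c1cc(C(=O)O)c(O)cc1)Cc1c(O)ccc([c:7]1)OC[CH:8]=[CH2:5])c1cc(ccc1O)O>>Oc1cc(c(cc1)O)CN(Cc1[c:7]2c(OC[CH:8][CH2:5]2)ccc1O)c1cc(C(=O)O)c(cc1)O`. I begin with the reactant. C7 is the ring carbon with the unpaired electron, and it bears no hydrogen. One neighbour of C7 is the ring carbon bearing the ether oxygen. The other neighbour bears the methylene attached to nitrogen. That nitrogen carries two other groups, and neither holds a labelled atom. Now the allyl group. From the ether oxygen I count a methylene, then C8, which is doubly bonded to the terminal carbon C5. In the product, C5 is bonded to C7 and C8 is the radical carbon. I count the new ring: C7, C5, C8, the methylene, the oxygen and the ring carbon bearing it. That makes six atoms. What happens here is a closure of a six-membered ring by an aryl radical at an allyl group. So C5-C7 forms, and C5-C8 becomes a single bond.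

I need two answers at the saddle point. How far apart are C5 and C7? How long is C5-C8? The computed structure shows C5-C7 measuring 2.32 Å at the saddle and C5-C8 measuring 1.35 Å at the saddle point. I place the other pictures beside it. The reactant has C5-C8 of length 1.32 Å in the path's first minimum. The product has C5-C8 measuring 1.49 Å at the end of the path and C5-C7 measuring 1.51 Å at the product end of the path.

Now the energy, and I fix my terms: values are gas-phase electronic energy, counted from the minimum at the start of the path. A neural network potential named OrbMol v2 supplied energies and geometries. How high is the climb? The calculation shows a barrier that comes to 6.1 kcal/mol. And where does the step finish? For the whole step I write down a reaction energy that comes to -36.8 kcal/mol between the two end minima. A single initial conformer stands behind the barrier. The potential stands in for ωB97M-V in def2-TZVPD.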